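The bonds to account for in `C[C@H:3]1[CH:5]=[C:2](c2ccc(Br)cc2)[CH2:4][S:8]1(=O)=O>>C/[CH:3]=[CH:5]\[C:2](c1ccc(Br)cc1)=[CH2:4].O=[S:8]=O` are C3-S8 and C4-S8, which break, and the three carbon-carbon links running through C3, C5, C2 and C4, which change order. As drawn, from left to right, this step is a cheletropic loss of sulfur dioxide from a 3-sulfolene to a diene.

Note to self: read the reactant, `C[C@H:3]1[CH:5]=[C:2](c2ccc(Br)cc2)[CH2:4][S:8]1(=O)=O`, carefully. It is a five-membered ring of four carbons and one sulfur, going S8, C3, C5, C2, C4 and back to S8. S8 carries two oxygens, each double-bonded to it, and its two remaining bonds go to C3 and C4, the ring carbons on either side of it. These two carbons are different. C3 bears a methyl group and one hydrogen, and it is a stereocentre as drawn. C4 is a plain methylene carbon with two hydrogens. The only carbon-carbon double bond in the ring is C5-C2. C5 bears one hydrogen. C2 bears the para-bromophenyl group, and it is bonded to C4 on its other side.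

Now the changes. C3-S8 and C4-S8 break, and S8 ends up with its two oxygens as sulfur dioxide, `O=S=O`. Two bonds are lost at sulfur, and no link forms between atoms that were unbonded in the reactant. C3-C5 rises to a double bond, C2-C4 rises to a double bond, and C5-C2 drops to a single bond. What is new in the diene, `[CH2:4]=[C:2](/[CH:5]=[CH:3]\C)c1ccc(Br)cc1`, is an open chain in place of the ring, with C4 now a terminal methylene carbon and C3 an alkene carbon bearing its methyl group and hydrogen. Across the new C3-C5 double bond, the methyl group and C2 are drawn cis.

Both barriers count from the reactant at its lowest located minimum, at B3LYP-D3(BJ)/def2-SVP, with geometries and harmonic frequencies of that level, as an ideal gas at 298.15 K and 1 atm; in this class one molecule passes through the saddle point. The Gibbs free energy of activation is the electronic barrier plus the changes in zero-point energy and thermal enthalpy, plus the entropy term, which is minus the temperature times the change in entropy. The barrier goes from 24.1 kcal/mol in electronic energy to 21.2 kcal/mol in free energy: by -2.9 kcal/mol. The entropy term alone comes to -1.1 kcal/mol: a single molecule keeps its translation and nearly all its rotation on the way to the saddle point. Over 488 counted reactions of the class: a median of -2.6 kcal/mol, -3.3 kcal/mol to -1.8 kcal/mol for four in five; here it lies inside that range. Taking 2.6 kcal/mol off the electronic barrier of each of these reactions gave the one in free energy to within 0.8 kcal/mol in at least four cases in five: the margin to keep. Here: 21.5 kcal/mol with the median correction, 21.2 kcal/mol by the calculation: 0.3 kcal/mol apart, inside the margin. With the geometries unchanged, a better level, ωB97M-V/def2-TZVP, gives this step an electronic barrier of 38.1 kcal/mol.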